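In `Cc1ccc([C:5]2=[CH:3][CH2:8][O:7][C:1](=O)[CH2:9]2)cc1>>Cc1ccc([C:5]([CH:3]=[CH2:8])=[CH2:9])cc1.O=[C:1]=[O:7]`, the bonds that have to break are C9-C1 and C8-O7. The step drawn here, read from left to right, is a retro-hetero-Diels-Alder loss of carbon dioxide from a 3,6-dihydro-2-pyranone to a diene.

What does the reactant hold? It is a cyclic ester, a six-membered ring of five carbons and one oxygen. Read around the ring, the atoms run C5, C3, C8, O7, C1, C9 and back to C5. C5 and C3 share the one double bond of the ring. C5 carries a benzene ring with a methyl group opposite the point of attachment, and C3 carries one hydrogen. C8 and C9 are methylene carbons. C8 stands between C3 and the ring oxygen O7, and C9 stands between C5 and the carbonyl carbon C1. C1 bears the carbonyl oxygen as well as O7.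

Which atoms leave the ring as one molecule? They are C1, O7 and the carbonyl oxygen. With C9-C1 and C8-O7 broken, these three atoms are joined to nothing else, and O7-C1 rises to a double bond. C1 then carries two double bonds to oxygen, in `O=C=O`.

What remains of the ring? It is an open chain of four carbons, running C9, C5, C3, C8. C9-C5 rises to a double bond, C3-C8 rises to a double bond, and C5-C3 drops to a single bond. The diene `[CH2:8]=[CH:3][C:5](=[CH2:9])c1ccc(C)cc1` has its two new double bonds at the ends of this chain, and C9 and C8 are its terminal methylene carbons. Each of them bears two hydrogens on both sides of the arrow, and C3 bears one on both sides. On C5 the benzene ring with its methyl group stands as it did in the reactant.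

Counted from the reactant at its lowest located minimum; in this class one molecule passes through the saddle point; all at B3LYP-D3(BJ)/def2-SVP, geometries and harmonic frequencies too, as an ideal gas at 298.15 K and 1 atm. From electronic to Gibbs free energy a barrier adds three changes: zero-point energy, thermal enthalpy, and entropy times minus the temperature. The barrier goes from 38.0 kcal/mol in electronic energy to 36.1 kcal/mol in free energy: by -1.9 kcal/mol. 491 reactions of the class are counted: their median correction is -2.2 kcal/mol, and four of five run from -2.9 kcal/mol to -1.4 kcal/mol; here it lies inside that range. Among these reactions a correction of -2.2 kcal/mol brought the electronic barrier to the one in free energy, within a margin of 0.8 kcal/mol, in at least four cases in five. 38.0 kcal/mol less 2.2 kcal/mol leaves 35.8 kcal/mol; computed: 36.1 kcal/mol; the gap, 0.3 kcal/mol, lies inside the margin.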